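`Fc1ccc([C:6]#[N+:2][CH2-:1])cc1.CC(C)[C:3]#[CH:9]`

How high is the barrier of this step, and how far does the number depend on the choice of zero and of method?

C6 carries the fluorophenyl ring and a triple bond to N2, which bears a formal positive charge. N2 is joined to C1, a methylene end with a formal negative charge. In the other partner C3 carries the isopropyl group and C9 is the terminal alkyne carbon. The reaction as drawn is `Fc1ccc([C:6]#[N+:2][CH2-:1])cc1.CC(C)[C:3]#[CH:9]>>CC(C)[C:3]1=[CH:9][CH2:1][N:2]=[C:6]1c1ccc(F)cc1`. The new bonds C6-C3 and C1-C9 form in this step. The product holds a five-membered ring. As drawn, from left to right, this step is a 1,3-dipolar cycloaddition of a nitrile ylide to an alkyne.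

The forecaster pictured the methylene end C1 as strongly nucleophilic. It reasoned that the fluorophenyl ring at C6 should tame the dipole somewhat and push the barrier up slightly. The forecaster judged the alkyne a poor acceptor. It expected the filled orbital of the ylide to reach into the empty orbital of the triple bond. The dipole's chain should need only a slight bend, and the forecaster inferred a very early, fast addition. For the overall change the forecaster argued that swapping the triple bond and the charge-separated dipole for two new sigma bonds should carry the reaction downhill.

To put numbers on this, unless the sentence names something else, read every energy as electronic energy at ωB97M-V/def2-TZVP on geometries from B3LYP-D3(BJ)/def2-SVP in the gas phase and every barrier as measured from the separated molecules. The calculation arrives at a barrier of 8.7 kcal/mol at ωB97M-V/def2-TZVP//B3LYP-D3(BJ)/def2-SVP in the gas phase, in electronic energy, above the separated molecules. The blind forecast of 10.0 kcal/mol for the barrier in electronic energy above the separated molecules at ωB97M-V/def2-TZVP//B3LYP-D3(BJ)/def2-SVP in the gas phase was 1.3 kcal/mol too high, which counts as a hit.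

The partners also form a complex at the reactant end of the path, and the same saddle point stands at a barrier of 14.4 kcal/mol at ωB97M-V/def2-TZVP//B3LYP-D3(BJ)/def2-SVP in the gas phase, in electronic energy, above the complex of the two partners. On the method of the geometries, counted from the complex of the two partners the barrier in electronic energy at B3LYP-D3(BJ)/def2-SVP in the gas phase is 7.0 kcal/mol higher than counted from the separated molecules. One caution: in a basis of this size each partner borrows the other's basis functions once the two are close, which lowers the complex and the transition state by a few kcal/mol against the separated molecules (basis-set superposition).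

Turning to the method, with the saddle point and the minima on both sides kept as optimised at B3LYP-D3(BJ)/def2-SVP, the barrier in electronic energy above the separated molecules in the gas phase comes to 6.0 kcal/mol at B3LYP-D3(BJ)/def2-SVP, 8.5 kcal/mol at M06-2X/6-311+G(d,p), 5.2 kcal/mol at PBE0-D3(BJ)/def2-SVP, 6.4 kcal/mol at PBE0-D3(BJ)/def2-TZVP and 8.7 kcal/mol at ωB97M-V/def2-TZVP. Set against one reference, with B3LYP-D3(BJ)/def2-SVP as the reference, M06-2X/6-311+G(d,p)//B3LYP-D3(BJ)/def2-SVP gives a barrier, counted from the separated molecules, that is 2.5 kcal/mol higher, in electronic energy in the gas phase. In the same comparison, with B3LYP-D3(BJ)/def2-SVP as the reference, PBE0-D3(BJ)/def2-SVP//B3LYP-D3(BJ)/def2-SVP moves the barrier, counted from the separated molecules, by no more than 0.8 kcal/mol, in electronic energy in the gas phase: the two values count as about the same. The larger basis enters here: with B3LYP-D3(BJ)/def2-SVP as the reference, PBE0-D3(BJ)/def2-TZVP//B3LYP-D3(BJ)/def2-SVP moves the barrier, counted from the separated molecules, by no more than 0.4 kcal/mol, in electronic energy in the gas phase: the two values count as about the same.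

Two continuum solvents remain to be tried, each in two models. For the first, the barrier, counted from the separated molecules, rises by 1.7 kcal/mol on the way from the gas phase into a conductor-like polarizable continuum model of acetonitrile, at B3LYP-D3(BJ)/def2-SVP, in electronic energy, and the barrier, counted from the separated molecules, rises by 1.8 kcal/mol on the way from the gas phase into the SMD (solvation model based on density) continuum model of acetonitrile, at B3LYP-D3(BJ)/def2-SVP, in electronic energy. For the second, the barrier, counted from the separated molecules, moves by 0.9 kcal/mol on the way from the gas phase into a conductor-like polarizable continuum model of toluene, at B3LYP-D3(BJ)/def2-SVP, in electronic energy: the two values count as about the same, and the barrier, counted from the separated molecules, rises by 1.6 kcal/mol on the way from the gas phase into the SMD (solvation model based on density) continuum model of toluene, at B3LYP-D3(BJ)/def2-SVP, in electronic energy.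

Now the end of the step. The blind forecast of -62.0 kcal/mol for the reaction energy in electronic energy between the separate, relaxed molecules of the two sides at ωB97M-V/def2-TZVP//B3LYP-D3(BJ)/def2-SVP in the gas phase was 31.7 kcal/mol too high. The step has a reaction energy of -93.7 kcal/mol at ωB97M-V/def2-TZVP//B3LYP-D3(BJ)/def2-SVP in the gas phase, in electronic energy, between the separate, relaxed molecules of the two sides. The path has a reaction energy of -87.9 kcal/mol at ωB97M-V/def2-TZVP//B3LYP-D3(BJ)/def2-SVP in the gas phase, in electronic energy, between the minima at the two ends of the path. The path also shows a reaction energy of -83.4 kcal/mol at B3LYP-D3(BJ)/def2-SVP in the gas phase, in electronic energy, between the minima at the two ends of the path.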